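`CCC[N:1]([SiH3:8])[C:6](C)=[O:7]>>CCC/[N:1]=[C:6](\C)[O:7][SiH3:8]`

`C[C:6](=[O:7])[N:1](c1cccc(F)c1)[SiH3:8]>>C/[C:6]([O:7][SiH3:8])=[N:1]\c1cccc(F)c1`

The pair shown is made of two reactions of a single class: each time, from left to right as drawn, a 1,3-shift of a silyl group from nitrogen to oxygen.

Both reactions have the same four reacting atoms: nitrogen N1, carbon C6, oxygen O7 and silicon Si8. On the left-hand side of each stands a silylated amide, with N1 bonded to both C6 and Si8, and O7 joined to C6 by a double bond and to nothing else. On the right-hand side stands one molecule again, a silyl imidate, with Si8 on O7 and N1 carrying no silicon. The new bond is Si8-O7, and Si8-N1 is lost. Between the remaining pairs of atoms, N1-C6 rises to a double bond and C6-O7 drops to a single bond. One group separates the two reactions, and it is the group on N1: a straight propyl chain in the propyl member, a 3-fluorophenyl ring in the 3-fluorophenyl member. On each side of both reactions this group is attached to N1 through a carbon atom, which places it directly on an atom whose bonds change. The fluorine of the 3-fluorophenyl member stands at the meta position of the ring, away from the reacting atoms.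

A difference of 1.0 kcal/mol or less is too close to call; above that, the lower reaction energy is the more negative or less positive one; neither the kind of energy nor the level changes: each number is an electronic reaction energy at B3LYP-D3(BJ)/def2-SVP; one definition serves both members: right-hand side less left-hand side, taken between the reactant and the product, each at its lowest located minimum; structures are not part of the comparison: reactants and products are the gas-phase ones in both media.

The propyl member has a reaction energy of 6.2 kcal/mol in the gas phase, the 3-fluorophenyl member one of 2.4 kcal/mol: the 3-fluorophenyl member is lower in reaction energy by 3.8 kcal/mol.

The reaction energies in a conductor-like polarizable continuum model of toluene are 7.5 kcal/mol (the propyl member) and 3.5 kcal/mol (the 3-fluorophenyl member): a difference of 4.0 kcal/mol, and the 3-fluorophenyl member lies lower.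

The difference, the 3-fluorophenyl member's reaction energy less the propyl member's, is what a formal exchange would cost or give: the 3-fluorophenyl member's reaction forwards together with the propyl member's backwards.

As the medium changes, the propyl member's reaction energy shifts by +1.3 kcal/mol, the 3-fluorophenyl member's by +1.1 kcal/mol; the difference reads -3.8 kcal/mol in the gas phase and -4.0 kcal/mol in the conductor-like model of toluene and so changes by 0.2 kcal/mol.

From 160 reactions of this class 216 pairs were formed and counted: the median shift of a reaction energy is 1.1 kcal/mol in size, the median change of a difference 0.2 kcal/mol; eight in ten differences change by 0.3 kcal/mol or less; 95 pairs can be ranked in the gas phase, and in the conductor-like model of toluene the ranking is unchanged in 88, reversed in none and lost, as too close, in 7; this pair was itself counted for the class.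

If a pair is a new one of this class, the difference in the gas phase serves as the estimate in the conductor-like model of toluene, to within 0.3 kcal/mol eight times out of ten; the ranking is kept in 88 of 95 ranked pairs; for a single reaction energy the median shift is 1.1 kcal/mol: at least twice a difference's 0.2 kcal/mol; the counts compare one setting with the other and give no verdict on the continuum model.

For this pair the rule is off by 0.2 kcal/mol, a miss within the 0.3 kcal/mol that covers eight pairs in ten; and the 3-fluorophenyl member keeps the lower reaction energy from the gas phase to the conductor-like model of toluene.

How often such an estimate holds was counted on some computed cases of the class; for further cases it may hold less often.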